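`C[C@](O)(CS(=O)(=O)c1ccc(C(F)(F)F)cc1)C(=O)N(C[CH:5]=[CH2:3])c1ccc([S@OH11](F)(F)(F)(F)F)c[c:6]1`

How close are C3 and C6 at the transition state of this ring closure, and what does the closure cost? The step as drawn: `C[C@](O)(CS(=O)(=O)c1ccc(C(F)(F)F)cc1)C(=O)N(C[CH:5]=[CH2:3])c1ccc([S@OH11](F)(F)(F)(F)F)c[c:6]1>>C[C@](O)(CS(=O)(=O)c1ccc(C(F)(F)F)cc1)C(=O)N1C[CH:5][CH2:3][c:6]2cc([S@OH11](F)(F)(F)(F)F)ccc21`. What happens here is an attack of an aryl radical on an allyl group that closes a six-membered ring.

Reading the structures: C6 is the radical carbon of the aryl ring, next to the ring carbon that bears the nitrogen, and the pentafluorosulfanyl group stands para to that nitrogen. The same nitrogen carries the allyl group, with C5 as the inner alkene carbon and C3 as the terminal methylene. It also carries an acyl group, whose quaternary carbon holds a hydroxyl, a methyl and a sulfonylmethyl arm. C3-C6 is the new bond. C3-C5 falls to a single bond. Nothing breaks as drawn, and in the product the radical sits on C5.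

That leaves two questions on geometry. How far apart are C3 and C6 at the saddle point, and what does the alkene bond look like there? The optimised transition state has C3-C6 measuring 2.33 Å at the transition state, against C3-C6 at 1.51 Å at the product end. Across the three structures, the alkene bond shows C3-C5 measuring 1.32 Å at the start of the path, C3-C5 at 1.34 Å in the transition structure and C3-C5 at 1.49 Å at the product end.

Now the energy: what is the barrier, and where does the step finish? For the energies, barriers count from the minimum at the start of the path, in gas-phase free energy (low modes treated after Grimme, 1 atm and 298 K). The coordinates and energies come from OrbMol v2, which is a neural network potential. The calculation gives a 5.0 kcal/mol barrier for the closure. The step comes with a reaction energy of -37.3 kcal/mol, from start to end of the path. The path was followed from a single starting conformer. The potential aims to copy ωB97M-V/def2-TZVPD.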